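The reaction as drawn is `c12cnn(c2ncnc1/N=C/[N:6](C)[CH3:1])[C@@H]1[C@@H]([C@@H]([C@H](O1)CO)O)O.c1cc2C([N:2](C(c2cc1)=O)[O:3])=O>>OC[C@H]1O[C@H](n2c3ncnc(c3cn2)/N=C/[N:6]([CH2:1])C)[C@H](O)[C@@H]1O.c1cc2c(cc1)C([N:2](C2=O)[OH:3])=O`. On the left, N6 of the substrate carries the methyl carbon C1, and H1 is one of the hydrogens on C1. N6 also bears a second methyl group and a carbon that is double-bonded to a nitrogen on the fused ring system, and a sugar ring stands on that system. The phthalimide oxyl has O3 on the ring nitrogen N2, which lies between two carbonyl groups. On the right, O3 carries the former H1 and C1 is a methylene carbon on N6. The C1-H1 bond breaks and the H1-O3 bond forms. As drawn, the step is a hydrogen atom transfer to the phthalimide N-oxyl radical.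

How high should the climb be? The forecaster was given the drawings, the bonds that change, the method and what was asked, but no number. The forecaster reasoned that the lone pair of N6 would stabilise the radical left at C1. It expected that lone pair to be less available than in a simple tertiary amine because it would be partly delocalised into the amidine and the electron-poor ring. It expected a carbon-hydrogen bond clearly weaker than in an ordinary alkane. The forecaster judged the new oxygen-hydrogen bond only moderately strong because the parent oxyl radical would be relatively stabilised. The forecaster thought the electrophilic oxyl radical well matched to a hydrogen next to nitrogen. Polar charge transfer from the amidine to the radical should lower the barrier. Zero-point loss of the stretching mode should trim the free energy barrier as well.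

How should H1 stand at the saddle point? The forecaster pictured H1 roughly central between carbon and oxygen in a nearly linear arrangement. It expected the forming bond to be the shorter of the two because an oxygen-hydrogen bond would be intrinsically shorter.

How high is the step in the calculation? On the energies, barriers are counted from the partners' complex, as gas-phase free energy (1 atm, 298 K, Grimme's treatment of low modes). The source of energies and geometries is OrbMol v2 (a neural network potential). The potential aims to copy ωB97M-V/def2-TZVPD. Electronic energies were corrected by a small network trained on related steps at the potential's target DFT level. In the calculation the step has a 21.8 kcal/mol barrier. The blind forecast of 11.0 kcal/mol for the barrier proved 10.8 kcal/mol too low. The start is one located arrangement of the partners, in one conformer, which need not be the lowest.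

And the two sides of the step? The computation gives a reaction energy of 13.4 kcal/mol, between the minima at either end, with the products still together as one complex.

What of the bonds beside the transferring hydrogen? For the bond between C1 and N6, the optimised structures have C1-N6 at 1.45 Å at the reactant end of the path, C1-N6 measuring 1.40 Å in the transition state and C1-N6 measuring 1.37 Å at the product end. On the other partner, they have an N2-O3 distance of 1.25 Å at the path's start, N2-O3 measuring 1.33 Å at the saddle and N2-O3 measuring 1.37 Å at the path's end.

Now the bond that breaks. The reactant has C1-H1 measuring 1.09 Å at the reactant end, and the transition state has C1-H1 at 1.32 Å at the transition state. The guess of 1.30 Å for C1-H1 ended up 0.02 Å too short.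

Last comes the bond that forms. The product holds H1-O3 measuring 0.98 Å at the path's product end, and the transition state has an H1-O3 length of 1.23 Å in the transition structure. The forecast of 1.22 Å for H1-O3 lay 0.01 Å too short. The thermal terms come from the potential without the correction.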